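The bonds that have to be made and broken can be read from the reaction as drawn, `CO[C:3]1=[C:1](c2ncco2)[CH2:5][O:7][C:4](=O)[CH2:9]1>>CO[C:3]([C:1](c1ncco1)=[CH2:5])=[CH2:9].O=[C:4]=[O:7]`. The step drawn here, read from left to right, is a retro-hetero-Diels-Alder loss of carbon dioxide from a 3,6-dihydro-2-pyranone to a diene. Two bonds break, C9-C4 and C5-O7, and no two atoms that stand apart on the left are joined on the right. The reactant `CO[C:3]1=[C:1](c2ncco2)[CH2:5][O:7][C:4](=O)[CH2:9]1` is a six-membered cyclic ester. Its ring runs from the carbonyl carbon C4 through the ring oxygen O7 and the methylene carbon C5 to the alkene carbons C1 and C3, and closes through the methylene carbon C9. C3 bears a methoxy group, and C1 bears an oxazole ring, joined through the ring carbon that stands between its nitrogen and its oxygen. The product side holds two molecules. One is the diene `[CH2:9]=[C:3](OC)[C:1](=[CH2:5])c1ncco1`, whose open chain of four carbons runs C9, C3, C1, C5, with the two methylene carbons at its ends. The other is carbon dioxide, `O=[C:4]=[O:7]`, built from C4, O7 and the carbonyl oxygen of the ester. C9-C3 rises to a double bond, C1-C5 rises to a double bond, and C3-C1 drops to a single bond. O7-C4 rises to a double bond, which gives C4 a double bond to each of its two oxygens. Throughout this class one molecule becomes two; both reaction energies are differences between the separate, relaxed molecules of the two sides, product side less reactant side; a single level serves throughout, B3LYP-D3(BJ)/def2-SVP in the gas phase, for geometries and harmonic frequencies too; each species counts as an ideal gas at 1 atm, 298.15 K. The electronic reaction energy of this step, 1.9 kcal/mol, becomes -12.3 kcal/mol in free energy: the correction amounts to -14.2 kcal/mol. One molecule ends as two, so vibration has turned into free motion: the entropy term alone comes to -11.7 kcal/mol; zero-point energy and thermal enthalpy make up the other -2.5 kcal/mol of the correction. Across all classes, over 8,144 computed steps in which one molecule becomes two (none larger than 24 non-hydrogen atoms), the correction has a median of -15.1 kcal/mol, and four in five lie between -17.1 kcal/mol and -13.3 kcal/mol; so a step of no known class is estimated by its electronic reaction energy less 15.1 kcal/mol, with 2.0 kcal/mol as the margin. That margin comes from the steps counted, most of which lose a small molecule, and does not hold for every class: many steps that split a molecule take off about 18 kcal/mol. For the 492 steps counted in this class alone the correction has a median of -14.5 kcal/mol and spans -15.2 kcal/mol to -13.7 kcal/mol in four cases of five; the step told here stands inside that range. On a further step of the class the estimate of the reaction energy in free energy is its electronic reaction energy less 14.5 kcal/mol, give or take 0.8 kcal/mol (how far that range reaches from its median); the two margins come from how far the corrections scatter; the error of the level itself is in neither. On this step the coarser rule gives -13.2 kcal/mol against -12.3 kcal/mol computed: 0.9 kcal/mol apart, inside the coarser rule's margin of 2.0 kcal/mol. By the class's rule the estimate is 1.9 kcal/mol less 14.5 kcal/mol, or -12.6 kcal/mol: a gap of 0.3 kcal/mol to the computed -12.3 kcal/mol, inside that rule's margin of 0.8 kcal/mol; of the two the class's rule lands nearer.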